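`C[C:8]#[C:7][CH2:9][O:3][S@:2](=O)C1OCCO1`

The ring in which the bonds change has five atoms, S2, O3, C9, C7 and C8, and the drawn reaction shows where each one sits: `C[C:8]#[C:7][CH2:9][O:3][S@:2](=O)C1OCCO1>>C[C:8](=[C:7]=[CH2:9])[S:2](=O)(C1OCCO1)=[O:3]`.

As drawn, from left to right, this step is a [2,3] rearrangement of a propargyl sulfinate to an allenyl sulfone.

Start with the left side. S2 carries O3, a second oxygen joined by a double bond, and a ring carbon that stands between two ring oxygens. O3 links S2 to the methylene carbon C9, C9 is joined to C7, and C7 is triple-bonded to C8, which bears a methyl group. On the right side, S2 sits on C8 and holds two doubly bonded oxygens, while C8, C7 and C9 form a chain of two double bonds.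

As drawn, C8-S2 forms and C9-O3 breaks. C8-C7 drops to a double bond, C7-C9 rises to a double bond, and O3-S2 rises to a double bond.

Before going into the saddle point, a note on terms: bond orders are Wiberg bond orders in the IAO basis and charges are IAO charges, at B3LYP-D3(BJ)/def2-SVP.

How long are the two reacting bonds at the saddle point, and how far has each come? The optimised structure has lengths of 2.36 Å for C8-S2 and 1.96 Å for C9-O3 at the transition state. For comparison, the path also has a C9-O3 distance of 1.43 Å at the reactant end of the path and a C8-S2 distance of 1.82 Å at the product end of the path. In bond order, C8-S2 has made 37% of its change in bond order at the transition state, and C9-O3 has made 55% of its change in bond order.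

Which of the two has come further? At the transition state, C9-O3 is further along than C8-S2.

What about the carbon chain between them? It shows a bond order of 2.31 for C8-C7 at the transition state and a bond order of 1.42 for C7-C9.

Which atoms take up or give up charge as the carbon-oxygen bond opens? O3 carries a charge of -0.56 e on O3 at the reactant end of the path and a charge of -0.73 e on O3 at the transition state. S2 carries a charge of 1.14 e on S2 at the reactant end of the path and a charge of 1.36 e on S2 at the transition state.

Where does this saddle point lie between the two ends? On average the two forming and breaking bonds stand at 46% of their change in bond order, and the two bonds show a synchronicity of 0.81 at the transition state. This is a central transition state. Along the path the bonds change in one stage.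

Now the energies: what follows is electronic energy at ωB97M-V/def2-TZVP on geometries from B3LYP-D3(BJ)/def2-SVP in the gas phase, with each barrier counted from the minimum at the reactant end of the path, wherever nothing else is named.

How high is the climb to this structure? The calculation gives a barrier of 33.2 kcal/mol in electronic energy above the minimum at the reactant end of the path at ωB97M-V/def2-TZVP//B3LYP-D3(BJ)/def2-SVP in the gas phase.

And where does the step end? It closes with a -11.8 kcal/mol reaction energy in electronic energy between the minima at the two ends of the path at ωB97M-V/def2-TZVP//B3LYP-D3(BJ)/def2-SVP in the gas phase.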